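At the reactant end of the path stand two molecules, and the step can be written from their structures: `C1C[C:3](=[O+:9][O-:1])C1.CCOC(=O)C[SH:8]>>CCOC(=O)C[S:8][C:3]1([O:9][OH:1])CCC1`. The step drawn here, read from left to right, is an addition of the S-H bond of a single thiol molecule across a carbonyl oxide, computed in the gas phase.

The carbonyl oxide, `[O-:1][O+:9]=[C:3]1CCC1`, carries a four-membered carbon ring. One atom of that ring, C3, is doubly bonded to O9, which bears a formal positive charge; O9 is in turn singly bonded to O1, which bears a formal negative charge. The thiol, `CCOC(=O)C[SH:8]`, has its sulfur S8 bonded to H8 and to a methylene carbon, and that methylene carbon carries an ethyl ester group. In the product, `CCOC(=O)C[S:8][C:3]1([O:9][OH:1])CCC1`, S8 is bonded to C3 and the former H8 is bonded to O1.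

Read from the drawing, C3-S8 forms, O1-H8 forms and S8-H8 breaks. C3-O9 drops to a single bond. In the drawing H8 passes from S8 to O1, and C3 takes up S8. O9 stays bonded to C3 and to O1, and the product as drawn has no formal charges. The ester group and the four-membered ring keep all their bonds in the drawing. Still open are the height of the barrier, the place of the transition state on the path, and the way the bonds to H8 move against each other.

Two conventions apply from here on. Unless the sentence names something else, read every energy as electronic energy at B3LYP-D3(BJ)/def2-SVP in the gas phase and every barrier as measured from the complex of the two partners. Charges are IAO charges and bond orders are Wiberg bond orders in the IAO basis.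

The atoms to watch are H8, S8, O1 and C3. 2% of the way along the stretch of the path in which the bonds change, the electronic energy at B3LYP-D3(BJ)/def2-SVP in the gas phase lies 1.1 kcal/mol above the complex of the two partners; C3-S8 measures 2.92 Å (bond order 0.08), O1-H8 measures 1.82 Å (0.11), S8-H8 measures 1.39 Å (0.86).

Where does the transition state lie? 25% of the stretch of the path in which the bonds change lies before the transition state. How far have the three bonds come there, measured by bond order? The three forming and breaking bonds have made 23% of their change in bond order at the transition state, on average: by that measure (under 40% early, over 60% late) it is early; where it lies on the way, in per cent of the stretch, is another measure. How high is that transition state? The calculation gives a 2.5 kcal/mol barrier at B3LYP-D3(BJ)/def2-SVP in the gas phase, in electronic energy, above the complex of the two partners; beside it stands a 4.3 kcal/mol barrier at ωB97M-V/def2-TZVP//B3LYP-D3(BJ)/def2-SVP in the gas phase, in electronic energy, above the complex of the two partners.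

Do O1-H8 and S8-H8 change together, or one after the other? Along the path O1-H8 and S8-H8 change together. And how does S8-H8 stand against C3-S8 at the transition state? S8-H8 and C3-S8 are about equally far along at the transition state. The path runs in one stage.

The next atoms to look at are H8, S8 and O1, with C3 beside them. 50% of the way along the stretch of the path in which the bonds change, the electronic energy at B3LYP-D3(BJ)/def2-SVP in the gas phase lies 9.1 kcal/mol below the complex of the two partners; C3-S8 measures 2.49 Å (bond order 0.58), O1-H8 measures 1.02 Å (0.69), S8-H8 measures 1.99 Å (0.21). At 50% of that stretch the path is not yet at its end: the energy there lies 25.5 kcal/mol above the minimum at the product end of the path. The calculation assigns the step a -34.6 kcal/mol reaction energy at B3LYP-D3(BJ)/def2-SVP in the gas phase, in electronic energy, between the minima at the two ends of the path.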